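`O=[N+]([O-])/[CH:5]=[CH:7]/[CH:9]=[CH2:4].O=[N+]([O-])[C:8]#[C:1]C(F)(F)F`

Let us start with the drawing on the board. C5 carries a nitro group, and C4 at the other end of the same chain is a bare methylene end. On the alkyne, C8 carries a nitro group and C1 carries a trifluoromethyl group. We write the step out: `O=[N+]([O-])/[CH:5]=[CH:7]/[CH:9]=[CH2:4].O=[N+]([O-])[C:8]#[C:1]C(F)(F)F>>O=[N+]([O-])[C@@H:5]1[CH:7]=[CH:9][CH2:4][C:1](C(F)(F)F)=[C:8]1[N+](=O)[O-]`. As drawn, from left to right, this step is a Diels-Alder reaction with an alkyne as the dienophile. Two bonds form, C4-C1 and C5-C8. C9-C7 rises to a double bond, C4-C9 and C7-C5 drop to single bonds, and C1-C8 drops to a double bond.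

What should we make of this pair before any calculation? The forecaster reasoned that both partners were electron-poor. It reasoned that such a pair lacked the donor-acceptor pairing that would lower a barrier, so it expected a barrier above that of unactivated partners. The forecaster also expected the reaction to release energy, since the pi bonding of the triple bond would give way to two new sigma bonds.

Now we need to pin down what the word barrier means for us. The setting, unless another is named: electronic energy, ωB97M-V/def2-TZVP//B3LYP-D3(BJ)/def2-SVP, the gas phase, with a barrier measured from the separated molecules. For this saddle point the calculation gives a 13.8 kcal/mol barrier above the separated molecules, in electronic energy at ωB97M-V/def2-TZVP//B3LYP-D3(BJ)/def2-SVP in the gas phase. The blind forecast of 26.0 kcal/mol for the barrier in electronic energy above the separated molecules at ωB97M-V/def2-TZVP//B3LYP-D3(BJ)/def2-SVP in the gas phase proved 12.2 kcal/mol too high.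

Let us keep the same saddle point and walk through the kinds of energy. Zero-point energy comes in, and we write a 14.7 kcal/mol barrier above the separated molecules, in electronic energy with zero-point energy at ωB97M-V/def2-TZVP//B3LYP-D3(BJ)/def2-SVP in the gas phase. Enthalpy brings us to a 14.2 kcal/mol barrier above the separated molecules, in enthalpy at ωB97M-V/def2-TZVP//B3LYP-D3(BJ)/def2-SVP in the gas phase. Turning to free energy, we have a 28.6 kcal/mol barrier above the separated molecules, in free energy (harmonic, 1 atm) at ωB97M-V/def2-TZVP//B3LYP-D3(BJ)/def2-SVP in the gas phase. Grimme's treatment of the low modes leaves us with a 29.3 kcal/mol barrier above the separated molecules, in free energy (low modes after Grimme, 1 atm) at ωB97M-V/def2-TZVP//B3LYP-D3(BJ)/def2-SVP in the gas phase.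

The standard state of a free energy for a dissolved species is the reference concentration to which that free energy refers, a molar concentration where the gas scale uses a pressure. On that footing the board carries a 26.7 kcal/mol barrier above the separated molecules, in free energy (harmonic, 1 M) at ωB97M-V/def2-TZVP//B3LYP-D3(BJ)/def2-SVP in the gas phase. With the low modes treated as before, we write a 27.4 kcal/mol barrier above the separated molecules, in free energy (low modes after Grimme, 1 M) at ωB97M-V/def2-TZVP//B3LYP-D3(BJ)/def2-SVP in the gas phase.

Where do we start counting? The two partners also form a complex, and that gives us a second zero. From it the calculation has a 14.1 kcal/mol barrier above the complex of the two partners, in electronic energy at ωB97M-V/def2-TZVP//B3LYP-D3(BJ)/def2-SVP in the gas phase. On the same zero we also note a 16.8 kcal/mol barrier above the complex of the two partners, in free energy (low modes after Grimme, 1 M) at ωB97M-V/def2-TZVP//B3LYP-D3(BJ)/def2-SVP in the gas phase.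

Where does the step lead? The path ends with a reaction energy of -81.0 kcal/mol between the minima at the two ends of the path, in electronic energy at ωB97M-V/def2-TZVP//B3LYP-D3(BJ)/def2-SVP in the gas phase. We also note a reaction energy of -79.5 kcal/mol between the minima at the two ends of the path, in electronic energy at B3LYP-D3(BJ)/def2-SVP in the gas phase. The other count gives a reaction energy of -81.6 kcal/mol between the separate, relaxed molecules of the two sides, in electronic energy at ωB97M-V/def2-TZVP//B3LYP-D3(BJ)/def2-SVP in the gas phase. The blind forecast of -45.0 kcal/mol for the reaction energy in electronic energy between the separate, relaxed molecules of the two sides at ωB97M-V/def2-TZVP//B3LYP-D3(BJ)/def2-SVP in the gas phase proved 36.6 kcal/mol too high.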